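Looking at `COc1ccc(CC[S@@H+:3][SiH2-:2])cc1>>COc1ccc(CC[S:3][SiH3:2])cc1`, which bonds have to be made and broken, and what does the drawing show at each reacting atom?

The bond to be made is Si2-H3, and the bond to be broken is S3-H3. As drawn, from left to right, this step is a shift of a hydrogen from sulfur to silicon in the Lewis adduct of a silylene with a single thiol molecule, the second half of the insertion into the S-H bond, computed in the gas phase.

Start with the reactant, `COc1ccc(CC[SH+:3][SiH2-:2])cc1`. S3 carries a positive formal charge and has three bonds: one to H3, one to Si2 and one to a methylene carbon of a two-carbon chain. Si2 carries a negative formal charge and also has three bonds: one to S3 and two to hydrogens. The chain ends at a benzene ring, and a methoxy group stands on the ring carbon para to it. The two formal charges cancel, and the molecule as a whole is neutral.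

Now the product, `COc1ccc(CC[S:3][SiH3:2])cc1`. The former H3 is bonded to Si2, which bears three hydrogens. S3 has two bonds, one to Si2 and one to the chain. Neither S3 nor Si2 carries a formal charge.

No structure was relaxed in a solvent model: each such model acts on the gas-phase geometries as they are; each barrier stands above the reactant at its lowest located minimum; the level is B3LYP-D3(BJ)/def2-SVP throughout, and the kind of energy is electronic. This step's barrier is 17.9 kcal/mol in the gas phase and 19.5 kcal/mol in a conductor-like polarizable continuum model of toluene; that makes a shift of +1.6 kcal/mol. Across the 141 steps counted in this class, the median of the shifts is +2.0 kcal/mol, and +1.5 kcal/mol to +2.4 kcal/mol is the span of eight in ten; this step, itself counted, lies within that span. Turning to a further step of this class, add 2.0 kcal/mol to the value in the gas phase, and the result estimates that step's barrier in the conductor-like model of toluene; the margin on that is 0.5 kcal/mol, the farthest that the span runs from its median; no error of a continuum model is in that margin, only the spread of the shift. Worked through for this step, 17.9 kcal/mol plus 2.0 kcal/mol equals 19.9 kcal/mol, beside 19.5 kcal/mol computed in the conductor-like model of toluene; the two lie 0.4 kcal/mol apart, inside the margin; with nothing added the gap would be 1.6 kcal/mol.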